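I look at `c1csc(/[CH:1]=[CH:9]/[CH:3]=[CH2:5])c1.FC(F)[CH:7]=[O:8]>>FC(F)[C@@H:7]1[C@@H:1](c2cccs2)[CH:9]=[CH:3][CH2:5][O:8]1` and start with the bonds to be made: C1-C7 and C5-O8. C1 carries the thiophene ring. C5 is the methylene end of the chain. C7 is the aldehyde carbon and bears the difluoromethyl group, and O8 is its oxygen. Now the rest of the drawing. C7-O8 drops to a single bond. C1-C9 drops to a single bond. C3-C5 drops to a single bond. C9-C3 rises to a double bond. C7 is joined to C1 and O8 to C5, so the product holds a ring of six atoms. The step drawn here, read from left to right, is a hetero-Diels-Alder reaction of a diene with a heterodienophile.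

Now the saddle point. I take it as optimised at B3LYP-D3(BJ)/def2-SVP, along with the minima on both sides. At the saddle point the reacting atoms form a ring of six atoms, and the shape is exo, with the difluoromethyl group as the reference. Every other level I use is a single point on those structures.

What is still open? How high is the barrier? How much energy separates the two ends of the step? What does each further level give, and by how much does each barrier differ from the one at the level of the geometry?

I fix my convention now: energies are given in electronic energy at B3LYP-D3(BJ)/def2-SVP in the gas phase and a barrier is counted from the separated molecules, unless something else is named. The calculation gives a barrier of 15.7 kcal/mol at B3LYP-D3(BJ)/def2-SVP in the gas phase, in electronic energy, above the separated molecules. For the overall step I note a reaction energy of -27.0 kcal/mol at B3LYP-D3(BJ)/def2-SVP in the gas phase, in electronic energy, between the separate, relaxed molecules of the two sides.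

I keep the structures and swap the level. A single point now yields a barrier of 19.1 kcal/mol at PBE0-D3(BJ)/def2-TZVP//B3LYP-D3(BJ)/def2-SVP in the gas phase, in electronic energy, above the separated molecules. For the overall step it has a reaction energy of -28.7 kcal/mol at PBE0-D3(BJ)/def2-TZVP//B3LYP-D3(BJ)/def2-SVP in the gas phase, in electronic energy, between the separate, relaxed molecules of the two sides. With B3LYP-D3(BJ)/def2-SVP as the reference, PBE0-D3(BJ)/def2-TZVP//B3LYP-D3(BJ)/def2-SVP gives a barrier, counted from the separated molecules, that is 3.4 kcal/mol higher, in electronic energy in the gas phase.

Next I take the level that shares its basis set with that one. This single point comes to a barrier of 22.7 kcal/mol at ωB97M-V/def2-TZVP//B3LYP-D3(BJ)/def2-SVP in the gas phase, in electronic energy, above the separated molecules. The overall step stands at a reaction energy of -28.9 kcal/mol at ωB97M-V/def2-TZVP//B3LYP-D3(BJ)/def2-SVP in the gas phase, in electronic energy, between the separate, relaxed molecules of the two sides. With B3LYP-D3(BJ)/def2-SVP as the reference, ωB97M-V/def2-TZVP//B3LYP-D3(BJ)/def2-SVP gives a barrier, counted from the separated molecules, that is 7.0 kcal/mol higher, in electronic energy in the gas phase.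

One level remains, and its basis set is a different one. Its single point delivers a barrier of 23.0 kcal/mol at ωB97X-D/6-311+G(d,p)//B3LYP-D3(BJ)/def2-SVP in the gas phase, in electronic energy, above the separated molecules. For the overall step I write down a reaction energy of -27.8 kcal/mol at ωB97X-D/6-311+G(d,p)//B3LYP-D3(BJ)/def2-SVP in the gas phase, in electronic energy, between the separate, relaxed molecules of the two sides. With B3LYP-D3(BJ)/def2-SVP as the reference, ωB97X-D/6-311+G(d,p)//B3LYP-D3(BJ)/def2-SVP gives a barrier, counted from the separated molecules, that is 7.3 kcal/mol higher, in electronic energy in the gas phase.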